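Five atoms make up the ring of reacting atoms at the saddle point of `C=CC[N:4]=[N+:9]=[N-:6].O=[N+]([O-])[C:3]1=[CH:5]CCC1>>C=CC[N:4]1[N:9]=[N:6][C@H:5]2CCC[C@@:3]12[N+](=O)[O-]`: N4, N9, N6, C5 and C3. As drawn, from left to right, this step is a 1,3-dipolar cycloaddition of an azide to an alkene.

In the azide `C=CC[N:4]=[N+:9]=[N-:6]`, the chain of three nitrogens runs from N4, which carries the allyl group, through N9 to the terminal N6. The alkene `O=[N+]([O-])[C:3]1=[CH:5]CCC1` is a cyclopentene whose double bond C3-C5 has the nitro group on C3 and a hydrogen on C5. Reading across the arrow, two bonds form: N4-C3 and N6-C5. C3 keeps its nitro group and gains N4 as a new neighbour. C3-C5 drops to a single bond. N4-N9 drops to a single bond as well. The carbon-carbon double bond of the allyl group stands unchanged on both sides, and the five carbons of the cyclopentene stay in their ring.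

What does this step cost, and how far does that number differ from level to level? The saddle point and the minima on both sides were optimised at B3LYP-D3(BJ)/def2-SVP, and each further level is a single point on those geometries. The level is B3LYP-D3(BJ)/def2-SVP in the gas phase and the energies are given in electronic energy, unless something else is named; a barrier is counted from the separated molecules. Three further levels stand beside the geometry's own. How large is the shift at each of them, and in which direction? What height does the barrier have at each level? What reaction energy belongs to each?

For the first of the further levels, from B3LYP-D3(BJ)/def2-SVP to PBE0-D3(BJ)/def2-TZVP//B3LYP-D3(BJ)/def2-SVP the barrier, counted from the separated molecules, rises by 5.6 kcal/mol; both barriers are in electronic energy in the gas phase. For the second, from B3LYP-D3(BJ)/def2-SVP to ωB97M-V/def2-TZVP//B3LYP-D3(BJ)/def2-SVP the barrier, counted from the separated molecules, rises by 7.7 kcal/mol; both barriers are in electronic energy in the gas phase. For the third, from B3LYP-D3(BJ)/def2-SVP to ωB97X-D/def2-TZVP//B3LYP-D3(BJ)/def2-SVP the barrier, counted from the separated molecules, rises by 10.8 kcal/mol; both barriers are in electronic energy in the gas phase.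

With the shifts told, the heights themselves come next, in the same order of levels. With the saddle point and the minima on both sides kept as optimised at B3LYP-D3(BJ)/def2-SVP, the barrier in electronic energy above the separated molecules in the gas phase comes to 8.9 kcal/mol at B3LYP-D3(BJ)/def2-SVP, 14.5 kcal/mol at PBE0-D3(BJ)/def2-TZVP, 16.6 kcal/mol at ωB97M-V/def2-TZVP and 19.7 kcal/mol at ωB97X-D/def2-TZVP.

The step from the azide and the alkene to the product has a reaction energy at each level too. The calculation starts with a -33.6 kcal/mol reaction energy between the separate, relaxed molecules of the two sides, in electronic energy at B3LYP-D3(BJ)/def2-SVP in the gas phase. Next in the same order stands a -33.8 kcal/mol reaction energy between the separate, relaxed molecules of the two sides, in electronic energy at PBE0-D3(BJ)/def2-TZVP//B3LYP-D3(BJ)/def2-SVP in the gas phase. The third entry is a -35.8 kcal/mol reaction energy between the separate, relaxed molecules of the two sides, in electronic energy at ωB97M-V/def2-TZVP//B3LYP-D3(BJ)/def2-SVP in the gas phase. The account closes with a -32.3 kcal/mol reaction energy between the separate, relaxed molecules of the two sides, in electronic energy at ωB97X-D/def2-TZVP//B3LYP-D3(BJ)/def2-SVP in the gas phase.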